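On seeing `CC=[C:3]=[N:1][CH:8]=[C:4](C)C` the forecaster thought of a ring closure along a chain of four atoms. The chain runs C3, N1, C8, C4, and its two ends must meet to give `C/C=C1/N=CC1(C)C`.

What has to change can be read from the drawings. C4-C3 forms and closes a ring of four atoms. C4-C8 drops to a single bond, C8-N1 rises to a double bond, and N1-C3 drops to a single bond. C4 carries two methyl groups, and C3 keeps its double bond to the carbon outside the ring.

Where on the path would the transition state lie? The forecaster reasoned that a small ring holding two unsaturated centres should cost energy to make. It expected the closure to run against the energy. The forecaster concluded that the transition state would look like the product, and that the new bond should be largely made there.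

How close would the two ends be at that point? The forecaster expected a separation that would go with a product-like geometry, that is, the ends drawn near each other but still beyond a full single bond.

How high would the climb be? The forecaster thought that closures to four-membered rings should be costly. It reasoned that the two methyl groups on C4 would help the chain to fold. It also reasoned that the lone pair on nitrogen might ease the twisting of the ends, so that the height should stay within the range it pictured for such closures.

Now the geometry of the saddle point. The calculation gives a C4-C3 distance of 2.14 Å at the transition state, and the vibrational analysis there gives a single imaginary frequency of 560i cm-1. At the end of the closure the calculation gives a C4-C3 distance of 1.55 Å at the product end of the path.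

How far have the bonds gone? A word on the quantities: the bond orders are of Wiberg's kind, in the IAO basis and the charges are IAO charges, at B3LYP-D3(BJ)/def2-SVP. The calculation gives a C4-C3 bond order of 0.46 at the transition state, and C4-C3 has made 44% of its change in bond order. The three bonds of the old chain come out with a C4-C8 bond order of 1.34, a C8-N1 bond order of 1.44 and an N1-C3 bond order of 1.48. As for the course of these changes, along the path the bonds change in one stage.

Do the two ends become polarised on the way? For the ring-closing carbon with the methyl groups the calculation gives C4 with a charge of 0.02 e at the reactant end of the path and C4 with a charge of -0.01 e at the transition state. For its partner it gives C3 with a charge of 0.19 e at the reactant end of the path and C3 with a charge of 0.14 e at the transition state.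

The energies come next, and their convention is this: energies are given in electronic energy at ωB97M-V/def2-TZVP//B3LYP-D3(BJ)/def2-SVP in the gas phase, unless something else is named, and a barrier is counted from the minimum at the reactant end of the path. According to the calculation, the same saddle point gives a barrier in electronic energy above the minimum at the reactant end of the path in the gas phase of 42.5 kcal/mol at B3LYP-D3(BJ)/def2-SVP, 43.1 kcal/mol at M06-2X/def2-TZVP and 40.8 kcal/mol at ωB97M-V/def2-TZVP. Across the whole step the calculation gives a reaction energy of -2.6 kcal/mol in electronic energy between the minima at the two ends of the path at ωB97M-V/def2-TZVP//B3LYP-D3(BJ)/def2-SVP in the gas phase. At this level and between these minima, the forecaster's guess that the closure would run uphill does not hold.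

What remains is to set each item of the forecast beside these results. On the distance between the ring-closing carbons: the blind forecast of 2.05 Å for C4-C3 at the transition state came out 0.09 Å too short, which counts as a hit. On the place of the saddle point along the path: the blind forecast that the transition state would be late does not hold: the transition state is central. On the height of the climb: the blind forecast of 33.0 kcal/mol for the barrier in electronic energy above the minimum at the reactant end of the path at ωB97M-V/def2-TZVP//B3LYP-D3(BJ)/def2-SVP in the gas phase came out 7.8 kcal/mol too low.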